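Which bonds have to be made and broken in `C/[CH:8]=[CH:5]\N.C=[CH:6][N:4](C)C>>C=[CH:6][CH:8](C)[CH:5](N)[N:4](C)C`, and how high is the barrier of this step?

The bonds to make are C6-C8 and N4-C5, the bond to break is N4-C6, and C5-C8 drops to a single bond. This step is classed by the bonds that change in it: a carbon-carbon bond forms, a carbon-nitrogen bond forms, a carbon-nitrogen bond breaks and a carbon-carbon double bond becomes a single bond; the other members are steps that start from two molecules, taken from a public data set and computed anew, that share this pattern. Of a structure only the changing bonds, and which of them have an atom in common, decide on membership; 10 non-hydrogen atoms is the largest member's size.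

Take the two molecules in turn. The molecule `C/[CH:8]=[CH:5]\N` is a chain of three carbons: C5 and C8 are joined by a double bond, C8 carries a methyl group and a hydrogen, and C5 carries an amino group and a hydrogen. As drawn, the methyl and amino groups stand on the same side of that double bond. The molecule `C=[CH:6][N:4](C)C` has a methylene end doubly bonded to C6, and C6 carries a hydrogen and N4, which bears two methyl groups. The reacting atoms are N4, C5, C8 and C6, and at the saddle point they form a ring of four atoms. In the product `C=[CH:6][CH:8](C)[CH:5](N)[N:4](C)C`, C5 bears both nitrogens, a hydrogen and C8; C8 bears the methyl group, a hydrogen, C5 and C6; C6 bears the methylene end, a hydrogen and C8 in place of N4.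

One level throughout, B3LYP-D3(BJ)/def2-SVP, gas phase, geometries and harmonic frequencies included; in this class two molecules meet at the saddle point; each barrier is taken from the separated molecules. The zero-point energy is the vibrational energy left at absolute zero; the saddle point's share less the starting point's is added to the electronic barrier. +0.5 kcal/mol: that is the correction of this step, whose barrier is 53.6 kcal/mol in electronic energy and 54.1 kcal/mol with zero-point energy. +1.1 kcal/mol is the median correction over 210 of the class's steps, and +0.3 kcal/mol to +1.9 kcal/mol holds four in five of them; the step told here lies inside that range. A margin of 0.8 kcal/mol around the electronic barrier plus 1.1 kcal/mol took in at least four in five of these steps: keep it for a further step. 53.6 kcal/mol plus 1.1 kcal/mol makes 54.7 kcal/mol; computed: 54.1 kcal/mol; the gap, 0.6 kcal/mol, lies inside the margin.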